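I start with what the drawing gives me. The step is `C[B:8](C)[CH2:9]/[CH:1]=[CH:6]/c1ccc([N+](=O)[O-])cc1>>C[B:8](C)[C@@H:6](c1ccc([N+](=O)[O-])cc1)[CH:1]=[CH2:9]`. On the left, B8 carries two methyl groups and the methylene carbon C9. C9 is joined to C1, C1 is double-bonded to C6, and C6 carries a phenyl ring with a nitro group para to it. On the right, B8 is bonded to C6, beside that same ring, and C9 is a methylene end. So B8-C6 forms. B8-C9 breaks. C9-C1 rises to a double bond. C1-C6 drops to a single bond. Boron has moved from one end of the three-carbon chain to the other.

The step drawn here, read from left to right, is a 1,3-borotropic shift of an allylboron compound.

Now my questions. How high is the barrier of this step? Which kind of energy do I quote it in? Where do I start the count? And where does the step end?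

I settle the convention before I touch an energy. What follows is electronic energy at ωB97M-V/def2-TZVP on geometries from B3LYP-D3(BJ)/def2-SVP in the gas phase wherever nothing else is named, with each barrier counted from the reactant at its lowest located minimum. On that convention the step faces a 13.3 kcal/mol barrier in electronic energy above the reactant at its lowest located minimum at ωB97M-V/def2-TZVP//B3LYP-D3(BJ)/def2-SVP in the gas phase. That is my anchor. I now walk from the bare electronic energy through the other kinds, one at a time.

Zero-point energy is the vibrational energy that a molecule keeps even in its lowest vibrational state. With that term in, I now have a 14.5 kcal/mol barrier in electronic energy with zero-point energy above the reactant at its lowest located minimum at ωB97M-V/def2-TZVP//B3LYP-D3(BJ)/def2-SVP in the gas phase. Going from electronic energy to electronic energy with zero-point energy at B3LYP-D3(BJ)/def2-SVP in the gas phase raises the barrier, counted from the reactant at its lowest located minimum, by 1.2 kcal/mol.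

Enthalpy is my next stop. Here I get a 13.5 kcal/mol barrier in enthalpy above the reactant at its lowest located minimum at ωB97M-V/def2-TZVP//B3LYP-D3(BJ)/def2-SVP in the gas phase. Going from electronic energy to enthalpy at B3LYP-D3(BJ)/def2-SVP in the gas phase moves the barrier, counted from the reactant at its lowest located minimum, by 0.2 kcal/mol, which counts as about the same.

Now free energy, with every mode treated as harmonic. The calculation gives a 17.2 kcal/mol barrier in free energy (harmonic, 1 atm) above the reactant at its lowest located minimum at ωB97M-V/def2-TZVP//B3LYP-D3(BJ)/def2-SVP in the gas phase. Going from electronic energy to free energy (harmonic, 1 atm) at B3LYP-D3(BJ)/def2-SVP in the gas phase raises the barrier, counted from the reactant at its lowest located minimum, by 3.9 kcal/mol.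

Then the low modes. Treating them after Grimme, I arrive at a 16.0 kcal/mol barrier in free energy (low modes after Grimme, 1 atm) above the reactant at its lowest located minimum at ωB97M-V/def2-TZVP//B3LYP-D3(BJ)/def2-SVP in the gas phase. Going from electronic energy to free energy (low modes after Grimme, 1 atm) at B3LYP-D3(BJ)/def2-SVP in the gas phase raises the barrier, counted from the reactant at its lowest located minimum, by 2.7 kcal/mol.

The standard state comes next. I change it and keep the harmonic treatment, and I arrive at a 17.2 kcal/mol barrier in free energy (harmonic, 1 M) above the reactant at its lowest located minimum at ωB97M-V/def2-TZVP//B3LYP-D3(BJ)/def2-SVP in the gas phase. With the low modes after Grimme, the same change brings a 16.0 kcal/mol barrier in free energy (low modes after Grimme, 1 M) above the reactant at its lowest located minimum at ωB97M-V/def2-TZVP//B3LYP-D3(BJ)/def2-SVP in the gas phase.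

Now the starting point of the count. The path has a minimum at its reactant end, and this is a starting point of its own. I go back to electronic energy and count from that end. The saddle point then stands at a 12.8 kcal/mol barrier in electronic energy above the minimum at the reactant end of the path at ωB97M-V/def2-TZVP//B3LYP-D3(BJ)/def2-SVP in the gas phase.

That leaves the question of where the step leads. The step has a reaction energy of 3.9 kcal/mol in electronic energy between the minima at the two ends of the path at ωB97M-V/def2-TZVP//B3LYP-D3(BJ)/def2-SVP in the gas phase. The calculation also finds a reaction energy of 5.8 kcal/mol in electronic energy between the minima at the two ends of the path at B3LYP-D3(BJ)/def2-SVP in the gas phase.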